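`CCO[C:4](=[CH2:3])[CH2:1][Se@:7](C)=[O:8]`

C3-O8 has to form and C1-Se7 has to break in the reaction `CCO[C:4](=[CH2:3])[CH2:1][Se@:7](C)=[O:8]>>CCO[C:4]([CH2:3][O:8][Se:7]C)=[CH2:1]`. The step drawn here, read from left to right, is a [2,3]-sigmatropic rearrangement of an allylic sulfoxide or selenoxide (the Mislow-Evans type). The reactant `[CH2:3]=[C:4]([CH2:1][Se@:7](C)=[O:8])OCC` is built on a chain of three carbons. C3 is a terminal methylene, joined by a double bond to C4. C4 is the middle carbon of the chain and carries an ethoxy group through its oxygen. C1 is a methylene, joined by a single bond to C4 and by another single bond to the selenium atom Se7. Se7 carries a methyl group and the oxygen O8, which is drawn with a double bond to it, and Se7 is drawn as a stereocentre. O8 and C3 are the two atoms that have to meet, and in the reactant they are linked through Se7, C1 and C4. At the saddle point the reacting atoms C1, C3, C4, Se7 and O8 form a ring of five atoms. One bond forms and one breaks: C3-O8 is the new bond, and C1-Se7 is lost. C4-C1 rises to a double bond, C3-C4 drops to a single bond, and Se7-O8 drops to a single bond. The ethoxy group on C4 and the methyl group on Se7 keep their bonds throughout. The product `[CH2:1]=[C:4]([CH2:3][O:8][Se:7]C)OCC` is an isomer of the reactant. In it, C1 is the terminal methylene of the new double bond, C3 bears oxygen, and selenium bears only O8 and the methyl group, so the stereocentre drawn at Se7 is gone. Gas phase, electronic energies, barriers from the reactant at its lowest located minimum; the geometries come from B3LYP-D3(BJ)/def2-SVP. +9.7 kcal/mol: by so much this step's barrier moves from B3LYP-D3(BJ)/def2-SVP, 13.6 kcal/mol, to ωB97M-V/def2-TZVP, 23.3 kcal/mol. In its class, 99 steps computed alike, the same change comes to +12.1 kcal/mol in the median and to between +7.3 kcal/mol and +13.6 kcal/mol in eight of ten: this step lies inside that span. For a next step of this class computed alike: add the class's median to the barrier at B3LYP-D3(BJ)/def2-SVP and allow for 4.8 kcal/mol: in eight of ten or more of these steps the sum lay that near the barrier at ωB97M-V/def2-TZVP. On this step itself 13.6 kcal/mol with the median added gives 25.7 kcal/mol, 2.4 kcal/mol from the 23.3 kcal/mol at ωB97M-V/def2-TZVP: within that allowance; without the median added the miss is 9.7 kcal/mol; this step is itself among the 99 steps counted.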